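Note to self on one nitrogen-loss step, to reread before quoting any barrier.

Start from the drawing, `CC[C@@H]1[C@@H](C)[C@:4]2(C)[N:8]=[CH:1][C@H:5]1[N:2]=[N:3]2`. Three two-atom bridges join the bridgeheads C4 and C5: N2 and N3, then N8 and C1, then a pair of ring carbons. C4 carries a methyl group, and its neighbour on the carbon bridge carries a second methyl group. C5 carries a hydrogen, and its neighbour on that bridge carries the ethyl group. N3 is bonded to C4 and N2 to C5, so the two carbons that lose nitrogen bear different groups. C1 has a hydrogen and a double bond to N8, and N8 is bonded to C4.

The step is `CC[C@@H]1[C@@H](C)[C@:4]2(C)[N:8]=[CH:1][C@H:5]1[N:2]=[N:3]2>>CC[C@@H]1[C@@H](C)[C:4](C)=[N:8][CH:1]=[CH:5]1.[N:2]#[N:3]`. C4-N3 and N2-C5 break, and N2 and N3 leave as dinitrogen, `N#N`. In the other product, `CC[C@H]1[CH:5]=[CH:1][N:8]=[C:4](C)[C@@H]1C`, C4-N8 rises to a double bond, C5-C1 rises to a double bond, and C1-N8 drops to a single bond. The ring left behind is six-membered.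

The saddle point and the minima on both sides were optimised at B3LYP-D3(BJ)/def2-SVP in gas phase, and every other level in these notes is a single point on those structures. What is open? How far does the barrier differ from level to level? How high is it at each level? And what is the reaction energy at each?

One convention for everything below: energies are given in electronic energy at B3LYP-D3(BJ)/def2-SVP in the gas phase, unless something else is named, and a barrier is counted from the reactant at its lowest located minimum.

Shifts come first, each set against the level of the geometry. The dispersion term is the opening item. At B3LYP-D3(BJ)/def2-SVP, in electronic energy, the D3(BJ) dispersion term moves the barrier, counted from the reactant at its lowest located minimum, by 0.7 kcal/mol, which counts as about the same. Next comes a level on the same basis set with another functional. Set against B3LYP-D3(BJ)/def2-SVP, ωB97X-D/def2-SVP//B3LYP-D3(BJ)/def2-SVP raises the barrier, counted from the reactant at its lowest located minimum, by 4.9 kcal/mol, both in electronic energy in the gas phase. Then a level that differs in functional and in basis set. Set against B3LYP-D3(BJ)/def2-SVP, M06-2X/6-311+G(d,p)//B3LYP-D3(BJ)/def2-SVP raises the barrier, counted from the reactant at its lowest located minimum, by 2.5 kcal/mol, both in electronic energy in the gas phase.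

Now the barriers themselves, in the same order of levels. The reference for this step is a 7.4 kcal/mol barrier in electronic energy above the reactant at its lowest located minimum at B3LYP-D3(BJ)/def2-SVP in the gas phase. Next in line stands a 6.7 kcal/mol barrier in electronic energy above the reactant at its lowest located minimum at B3LYP/def2-SVP//B3LYP-D3(BJ)/def2-SVP in the gas phase. The saddle point then shows a 12.3 kcal/mol barrier in electronic energy above the reactant at its lowest located minimum at ωB97X-D/def2-SVP//B3LYP-D3(BJ)/def2-SVP in the gas phase. Last in the row comes a 9.9 kcal/mol barrier in electronic energy above the reactant at its lowest located minimum at M06-2X/6-311+G(d,p)//B3LYP-D3(BJ)/def2-SVP in the gas phase.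

Now the two sides of the step, again in that order. The reference here is a reaction energy in electronic energy between the separate, relaxed molecules of the two sides at B3LYP-D3(BJ)/def2-SVP in the gas phase that comes to -31.4 kcal/mol. Next stands a reaction energy in electronic energy between the separate, relaxed molecules of the two sides at B3LYP/def2-SVP//B3LYP-D3(BJ)/def2-SVP in the gas phase that comes to -36.1 kcal/mol. The third entry is a reaction energy in electronic energy between the separate, relaxed molecules of the two sides at ωB97X-D/def2-SVP//B3LYP-D3(BJ)/def2-SVP in the gas phase that comes to -29.6 kcal/mol. Last in the row comes a reaction energy in electronic energy between the separate, relaxed molecules of the two sides at M06-2X/6-311+G(d,p)//B3LYP-D3(BJ)/def2-SVP in the gas phase that comes to -34.3 kcal/mol.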